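`c1ccc([N+:7](=[CH2:9])[O-:6])cc1.C[C:3]#[C:8]Br`

A phenyl ring sits on N7, next to the methylene carbon C9 and the oxygen O6, while a methyl group sits on C3 and a bromine atom on C8, at the two ends of the triple bond in `c1ccc([N+:7](=[CH2:9])[O-:6])cc1.C[C:3]#[C:8]Br>>C[C:3]1=[C:8](Br)[O:6][N:7](c2ccccc2)[CH2:9]1`.

The step drawn here, read from left to right, is a 1,3-dipolar cycloaddition of a nitrone to an alkyne.

What does each molecule bring? The nitrone `[CH2:9]=[N+:7]([O-:6])c1ccccc1` brings a chain of three atoms: C9 is double-bonded to N7, and N7 is singly bonded to O6. As drawn, N7 carries a formal positive charge and O6 a formal negative charge. C9 bears two hydrogens and no other group. The alkyne `C[C:3]#[C:8]Br` brings the triple bond C3-C8. Neither of its two carbons bears a hydrogen: C3 carries the methyl group, and C8 carries the bromine atom.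

Which atom is joined to which? The drawn product links the carbon end of the nitrone to the methyl-bearing carbon of the alkyne, and C9-C3 is a new bond. The oxygen end of the nitrone is linked to the bromine-bearing carbon, and O6-C8 is a new bond. Two bonds form, and the product holds every atom of both molecules.

What becomes of the multiple bonds already present? C9-N7 drops to a single bond. C3-C8 drops from a triple to a double bond.

What is new in the product `CC1=C(Br)ON(c2ccccc2)C1`? It has a ring of five atoms, closed by the two new bonds. The methyl group and the bromine atom stand on the two carbons of its double bond, and the formal charges of the nitrone are gone.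

In this class two molecules meet at the saddle point; level, geometries and harmonic frequencies: B3LYP-D3(BJ)/def2-SVP; ideal gases, 298.15 K, 1 atm each; barriers count from the separated molecules. Added here are the changes in zero-point energy and thermal enthalpy and the entropy term, which is minus the temperature times the change in entropy. The barrier goes from 7.0 kcal/mol in electronic energy to 19.5 kcal/mol in free energy: by +12.5 kcal/mol. Two molecules become one unit at the saddle point, so free motion turns into vibration: the entropy term alone comes to +11.8 kcal/mol. 201 reactions counted for the class: a median correction of +13.1 kcal/mol, four in five between +12.0 kcal/mol and +14.2 kcal/mol; here it lies inside that range. For a further reaction of the class: its electronic barrier plus 13.1 kcal/mol, margin 1.1 kcal/mol: enough in at least four of five counted reactions. For this reaction the sum is 20.1 kcal/mol, the computed barrier 19.5 kcal/mol: a gap of 0.6 kcal/mol, inside the margin.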